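Student: If someone looks only at the drawn structures of this hydrogen transfer, what can they say about its barrier and its transition state, and what does the calculation say?

Let us begin with what the forecaster could see. It had the two reactants, `[O:1]=[CH2:8]` and `NO[CH:5](N)[OH:4]`, and the two products, `[OH:1][CH3:8]` and `NO[C:5](N)=[O:4]`. It was also told which bonds change. It saw no number of the calculation: no energy, no length, no bond order.

You can read the bookkeeping off the drawings yourself. In the reactants H5 sits on C5 and H4 sits on O4. In the products the former H5 sits on C8 and the former H4 sits on O1. So C8-H5 forms, O1-H4 forms, H5-C5 breaks and H4-O4 breaks. In the same comparison C5-O4 rises to a double bond, and C8-O1 drops to a single bond. The reacting atoms C5, H5, C8, O1, H4 and O4 make a ring of six atoms at the transition state.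

Now the reasoning of the forecast. The forecaster reasoned that the new carbonyl group of the product would be strongly stabilised by the amino group and the aminooxy oxygen on C5. It therefore expected a strong driving force. The forecaster argued that these two neighbours would also steady positive charge on C5 as H5 leaves, so that the molecule should give up H5 easily. It took the plain transfer from methanol to formaldehyde as its reference and expected a clearly smaller barrier here. The forecaster thought that attraction between the two molecules in a compact transition state would reduce the barrier further. From the driving force the forecaster concluded that the transition state should be early. H5 was expected to lie closer to C5 than to C8, which should leave C8-H5 long. The forecaster assumed that O1 would become basic only once C8 had taken up H5. It therefore expected H4 to sit mostly on O4, with O1-H4 long as well.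

The RGD1 data set gives the saddle point and the energies: electronic energies at B3LYP-D3/TZVP in the gas phase, each side as the set optimised it, each molecule on its own. Ours, on the set's geometries, are the bond orders (Wiberg, IAO basis) and the IAO charges, at B3LYP-D3(BJ)/def2-SVP. The set assigned the saddle point to this reaction with a trained classifier, and it reports no path followed from it at a DFT level.

We take the geometry of the six-membered ring before the energies. For the carbon-bound hydrogen, the optimised saddle point has C8-H5 measuring 1.37 Å at the transition state, opposite H5-C5 measuring 1.33 Å. On that new bond to carbon: the forecast of 1.50 Å for C8-H5 was 0.13 Å too long, which counts as a hit. The oxygen-bound hydrogen comes next, and here the structure shows O1-H4 measuring 1.34 Å and H4-O4 measuring 1.10 Å. The forecast of 1.45 Å for O1-H4 was 0.11 Å too long, which counts as a hit.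

Lengths are one view of the saddle point, and bond orders are another. For the pair of bonds around H5, C8-H5 has made 47% of its change in bond order, and H5-C5 has made 48% of its change in bond order. For the pair around H4, O1-H4 has made 36% of its change in bond order, and H4-O4 has made 35% of its change in bond order. Over all four, on average the four forming and breaking bonds stand at 41% of their change in bond order. The same analysis yields a synchronicity of 0.90 at the transition state. As for the look of the transition state, the blind forecast that the transition state would be early does not hold: the saddle point is central.

The energies remain. The data set has a -25.7 kcal/mol reaction energy for this step. For the way back it gives a reverse barrier of 46.1 kcal/mol above the separate products. In the forward direction the calculation finds a barrier of 20.4 kcal/mol above the separate reactants. Regarding this height, the blind forecast of 8.0 kcal/mol for the barrier was 12.4 kcal/mol too low.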